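`O=[C:4]=[CH:5]Br.O=[C:3]=[CH:9]Br`

We start with what is on the board. Both reactants are drawn as `O=C=CBr`. In one molecule C4 carries the oxygen, and its neighbour C5 carries a bromine and a hydrogen. In the other molecule C3 carries the oxygen, and its neighbour C9 carries a bromine and a hydrogen. The product `O=[C:4]1[C@H:9](Br)[C:3](=O)[C@@H:5]1Br` is a four-membered ring with two ketone groups and two bromines. C5-C3 forms and C4-C9 forms, while C5-C4 drops to a single bond and C9-C3 drops to a single bond.

From these structures one would expect the central carbons C4 and C3 to be strongly electrophilic. Each terminal carbon should then attack the central carbon of its partner. The forecaster reasoned that the bromines on C5 and C9 should sharpen that electrophilicity and lower the barrier somewhat. For the energy of the whole step, the forecaster reasoned that trading two carbon-carbon pi bonds for two sigma bonds should be a considerable gain. It expected the closing of the small ring to pay back part of that gain, and it still expected a clearly downhill step.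

Before we write any energy on the board, we fix the convention: the level is ωB97M-V/def2-TZVP//B3LYP-D3(BJ)/def2-SVP in the gas phase and the energies are given in electronic energy, unless something else is named; a barrier is counted from the separated molecules. For our saddle point the calculation finds a barrier in electronic energy above the separated molecules at ωB97M-V/def2-TZVP//B3LYP-D3(BJ)/def2-SVP in the gas phase that comes to 16.5 kcal/mol. The blind forecast of 28.0 kcal/mol for the barrier in electronic energy above the separated molecules at ωB97M-V/def2-TZVP//B3LYP-D3(BJ)/def2-SVP in the gas phase lies 11.5 kcal/mol over the calculated value. Now we compare the two ends of the step, which are separated by a -31.3 kcal/mol reaction energy in electronic energy between the separate, relaxed molecules of the two sides at ωB97M-V/def2-TZVP//B3LYP-D3(BJ)/def2-SVP in the gas phase. The blind forecast of -25.0 kcal/mol for the reaction energy in electronic energy between the separate, relaxed molecules of the two sides at ωB97M-V/def2-TZVP//B3LYP-D3(BJ)/def2-SVP in the gas phase lies 6.3 kcal/mol over the calculated value.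

Where does the count begin? We can start it at the complex of the two partners, and that count gives a barrier in electronic energy above the complex of the two partners at ωB97M-V/def2-TZVP//B3LYP-D3(BJ)/def2-SVP in the gas phase that comes to 19.9 kcal/mol. The saddle point stays the same one, and the zero is what has moved. Counted from the complex of the two partners the barrier in electronic energy at B3LYP-D3(BJ)/def2-SVP in the gas phase is 4.6 kcal/mol higher than counted from the separated molecules. Keep basis-set superposition in mind: with a double-zeta basis, partners that sit close use each other's basis functions, so the complex and the saddle point both come out a few kcal/mol too low relative to the separated molecules.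

Now we keep the geometries and swap the method. On the geometries optimised at B3LYP-D3(BJ)/def2-SVP, the saddle point's and those of the minima on both sides, the barrier in electronic energy above the separated molecules in the gas phase comes to 11.8 kcal/mol at B3LYP-D3(BJ)/def2-SVP, 18.4 kcal/mol at B3LYP/6-31G(d), 16.5 kcal/mol at M06-2X/def2-TZVP, 16.4 kcal/mol at ωB97X-D/def2-SVP and 16.5 kcal/mol at ωB97M-V/def2-TZVP. Taking the shifts one at a time, going from B3LYP-D3(BJ)/def2-SVP to B3LYP/6-31G(d)//B3LYP-D3(BJ)/def2-SVP, in electronic energy in the gas phase, raises the barrier, counted from the separated molecules, by 6.7 kcal/mol. Next on our list, going from B3LYP-D3(BJ)/def2-SVP to M06-2X/def2-TZVP//B3LYP-D3(BJ)/def2-SVP, in electronic energy in the gas phase, raises the barrier, counted from the separated molecules, by 4.7 kcal/mol, and going from B3LYP-D3(BJ)/def2-SVP to ωB97X-D/def2-SVP//B3LYP-D3(BJ)/def2-SVP, in electronic energy in the gas phase, raises the barrier, counted from the separated molecules, by 4.7 kcal/mol.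

The surrounding medium is the last thing we vary. Going from the gas phase to a conductor-like polarizable continuum model of acetonitrile at B3LYP-D3(BJ)/def2-SVP, in electronic energy, lowers the barrier, counted from the separated molecules, by 4.0 kcal/mol, and going from the gas phase to the SMD (solvation model based on density) continuum model of acetonitrile at B3LYP-D3(BJ)/def2-SVP, in electronic energy, lowers the barrier, counted from the separated molecules, by 4.3 kcal/mol. Then, going from the gas phase to a conductor-like polarizable continuum model of toluene at B3LYP-D3(BJ)/def2-SVP, in electronic energy, lowers the barrier, counted from the separated molecules, by 2.1 kcal/mol, and going from the gas phase to the SMD (solvation model based on density) continuum model of toluene at B3LYP-D3(BJ)/def2-SVP, in electronic energy, lowers the barrier, counted from the separated molecules, by 1.7 kcal/mol.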